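`O=C1CC[N+:8](=[CH2:5])[N-:4]1.C/[CH:1]=[CH:7]\CC#N>>C[C@@H:1]1[N:4]2C(=O)CC[N:8]2[CH2:5][C@@H:7]1CC#N`

`O=C1CC[N+:8](=[CH2:5])[N-:4]1.C/[CH:1]=[CH:7]\OC(F)(F)F>>C[C@@H:1]1[N:4]2C(=O)CC[N:8]2[CH2:5][C@@H:7]1OC(F)(F)F`

Read from left to right, both reactions drawn here are of one class: each is a 1,3-dipolar cycloaddition of an azomethine imine to an alkene.

The single change between the two structures lies on C7 of the alkene: the cyanomethyl member carries a cyanomethyl group there, the trifluoromethoxy member a trifluoromethoxy group. In the cyanomethyl member this group is attached through a methylene carbon that bears the cyano group; in the trifluoromethoxy member it is attached through an oxygen atom that bears the trifluoromethyl group. In both members, the other alkene carbon, C1, carries a methyl group, and this methyl group stands cis to the varied group across the C7-C1 double bond. The azomethine imine is the same molecule in both reactions. It is built on a five-membered ring that contains two adjacent nitrogen atoms, two methylene groups and a carbonyl group. N8 carries the formal positive charge and a double bond to the exocyclic methylene carbon C5; N4 carries the formal negative charge and is bonded to the carbonyl carbon. Two bonds form: C5-C7 and N4-C1. C5-N8 drops to a single bond, and C7-C1 drops to a single bond. The varied group therefore sits directly on a reacting atom, C7. Each product holds two five-membered rings that share both nitrogen atoms. The new ring runs through C1, N4, N8, C5 and C7, with the methyl group on C1 and the varied group on C7.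

Both kinds of energy rest on the geometries computed at B3LYP-D3(BJ)/def2-SVP, and the harmonic frequencies are computed there too; a barrier means, for both members, the height above the separated molecules; the level B3LYP-D3(BJ)/def2-SVP and the gas phase apply to every barrier here; at 1.0 kcal/mol or less a gap counts as too close to call; for the free energies every molecule counts as an ideal gas at 1 atm and 298.15 K; at the saddle point the two molecules move as one: of two molecules' translation and rotation only one molecule's is left, and the free energy counts that loss where the electronic energy does not.

In electronic energy, the cyanomethyl member has a barrier of 2.4 kcal/mol and the trifluoromethoxy member one of 5.3 kcal/mol; the gap is 2.9 kcal/mol, and the lower barrier is the cyanomethyl member's.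

For the cyanomethyl member the barrier in free energy is 18.2 kcal/mol, for the trifluoromethoxy member it is 20.8 kcal/mol; the gap is 2.6 kcal/mol, and the lower barrier is the cyanomethyl member's.

The cyanomethyl member's barrier moves by +15.8 kcal/mol from electronic energy to free energy, the trifluoromethoxy member's by +15.5 kcal/mol; the trifluoromethoxy member's barrier less the cyanomethyl member's makes a gap of +2.9 kcal/mol before the change and of +2.6 kcal/mol after, a move of 0.3 kcal/mol.

For the 94 pairs counted in this class, which 113 reactions make up, the median size of a barrier's move is 15.2 kcal/mol, that of a gap's move 0.5 kcal/mol; 1.0 kcal/mol or less is the move of eight gaps in ten; taken over the 63 pairs whose gap is called in electronic energy: the same order in free energy in 57, the other order in none, too close to call in 6; this pair is among those counted.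

As for a further pair of this class, carry the gap over from electronic energy to free energy unchanged and allow 1.0 kcal/mol, which covers eight cases of ten; against a gap's 0.5 kcal/mol, a barrier's own median move is 15.2 kcal/mol: twice as much or more; none of these numbers says how accurate the harmonic treatment is.

For this pair the gap's move is 0.3 kcal/mol: within the 1.0 kcal/mol that covers eight cases of ten; and the order stands: the lower barrier is the cyanomethyl member's in electronic energy and in free energy.

How often such an estimate holds was counted on some computed cases of the class; for further cases it may hold less often.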